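Question: for the fragmentation of `C=[C:2](C)[N:7]([CH2:5][NH2:9])OC` into `C=C(C)N` and `C=NOC`, how high is the barrier, how long are the two breaking bonds at the saddle point, and where along the path does that saddle point lie?

On seeing the structures, the forecaster thought of a four-centre exchange of sigma bonds. The drawn structures show what has to happen. The amino nitrogen N9 leaves the methylene carbon C5 and ends on the alkene carbon C2. That means C2-N9 forms, N7-C2 breaks and C5-N9 breaks. The reacting atoms C2, N7, C5 and N9 make a ring of four atoms at the transition state.

The forecaster reasoned that the orbital phases of such a thermal shift would be mismatched, so that the barrier should be costly. It reasoned that polar groups would soften this. The methoxy oxygen was expected to steady electron density building up on N7 as its bond to C2 stretches. The lone pair on N9 was expected to help the new bond to C2. Against this, the forecaster judged C2 to be a poor acceptor for an incoming nitrogen, and it thought that the cost of the small ring would remain. Weighing these points, the forecaster expected a barrier that would be large but tempered.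

For the geometry, the forecaster assumed that breaking and forming would be balanced, so that both breaking bonds should be clearly stretched from ordinary single-bond lengths. It expected N7-C2 to be stretched slightly less than C5-N9. The forecaster argued that N7-C2 would have some double-bond character in the starting enamine and would lengthen more reluctantly. The forecaster thought that the reaction would be close to thermoneutral, so that the transition state should lie centrally on the path.

Now the calculation, beginning with the geometry. In the starting minimum the optimised structure has N7-C2 measuring 1.41 Å at the reactant end of the path and C5-N9 measuring 1.45 Å. At the saddle point the bond from the alkene carbon to the methoxy-bearing nitrogen appears as N7-C2 measuring 1.86 Å at the transition state. The forecast of 1.90 Å for N7-C2 was 0.04 Å too long, which counts as a hit. The other breaking bond is found as C5-N9 measuring 1.52 Å. For this bond, the forecast of 1.95 Å for C5-N9 was 0.43 Å too long. The forming bond completes the ring, with C2-N9 measuring 1.65 Å.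

How far has each bond changed? A convention comes with the answer: bond orders are Wiberg bond orders in the IAO basis and charges are IAO charges, at B3LYP-D3(BJ)/def2-SVP. By that count, C2-N9 has covered 61% of the way to its product bond order at the transition state, and N7-C2 has covered 51% of the way to its product bond order. For the methylene-to-amine bond, C5-N9 has covered 13% of the way to its product bond order. Along the path C5-N9 lags behind C2-N9, and along the path C5-N9 lags behind N7-C2. The path runs in one stage. The three forming and breaking bonds have made 42% of their change in bond order on average at the transition state. On the position of the saddle point: the blind forecast that the transition state would be central holds: this is a central transition state.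

The energies remain, and their convention is this: energies are given in electronic energy at ωB97M-V/def2-TZVP//B3LYP-D3(BJ)/def2-SVP in the gas phase, unless something else is named, and a barrier is counted from the minimum at the reactant end of the path. Between the two ends the calculation finds a reaction energy in electronic energy between the minima at the two ends of the path at ωB97M-V/def2-TZVP//B3LYP-D3(BJ)/def2-SVP in the gas phase that comes to 6.9 kcal/mol. At this level, and between these minima, the reaction is more uphill than the forecaster's guess of close to thermoneutral. The climb to the saddle point comes out as a barrier in electronic energy above the minimum at the reactant end of the path at ωB97M-V/def2-TZVP//B3LYP-D3(BJ)/def2-SVP in the gas phase that comes to 66.9 kcal/mol. As to that height, the blind forecast of 44.0 kcal/mol for the barrier in electronic energy above the minimum at the reactant end of the path at ωB97M-V/def2-TZVP//B3LYP-D3(BJ)/def2-SVP in the gas phase was 22.9 kcal/mol too low.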